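Start with what sits at the reacting atoms in the reactant, `CO[C:1](=[O:6])[N-:5][N+:4]#[C:9]c1ccoc1`. C1 is a carbonyl carbon carrying a methoxy group and the carbonyl oxygen O6, while C9 carries a furan ring, attached through a ring carbon that is not bonded to the furan oxygen. The product is `CO[c:1]1[o:6][c:9](-c2ccoc2)[n:4][n:5]1`.

The step drawn here, read from left to right, is a ring closure of an N-acyl nitrile imine to a 1,3,4-oxadiazole. The ring closes through the carbonyl oxygen of the alkoxycarbonyl group on nitrogen, not through that group's alkoxy oxygen.

The reactant is an open chain with two formal charges on neighbouring nitrogens: minus on N5 and plus on N4. N4 and C9 share a triple bond, and C1 and O6 share a double bond. The product has no formal charges, and it is an isomer of the reactant, with one molecule on each side of the arrow. C9-O6 is the new bond on the product side, and it closes the ring. That is the one bond that forms, and none breaks, so the other changes are changes of bond type. With the product ring drawn with localised double bonds, C1-O6 drops to a single bond, and O6 is now a ring oxygen. N5-C1 rises to a double bond. C9-N4 drops to a double bond. The new ring has five members, and its atoms are C1, O6, C9, N4 and N5.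

Throughout this class one molecule becomes another; energies, geometries and harmonic frequencies alike come from B3LYP-D3(BJ)/def2-SVP, gas phase; a reaction energy here is the product side's energy less the reactant side's, taken between the reactant and the product, each at its lowest located minimum. This step's reaction energy is -22.3 kcal/mol in electronic energy and -20.8 kcal/mol with zero-point energy: a correction of +1.5 kcal/mol. Every vibration keeps some energy even at absolute zero, its zero-point energy; the number of molecules stays the same, so no free motion is traded for vibration: the correction comes from vibrations that have grown stiffer or softer. Across all classes, over 14,077 computed steps in which one molecule becomes another (none larger than 26 non-hydrogen atoms), the corrections have their median at 0.0 kcal/mol; -0.9 kcal/mol to +1.8 kcal/mol holds four in five; where no class is known, nothing is added to the electronic reaction energy; keep a margin of 1.8 kcal/mol. In this class by itself 134 steps are counted: a median correction of +1.6 kcal/mol, with four in five from +1.5 kcal/mol to +1.9 kcal/mol; the step told here stands at the lower end of that range. The reaction energy with zero-point energy of a further step of this class is estimated by its electronic reaction energy plus 1.6 kcal/mol, the margin being 0.3 kcal/mol, that range's farthest reach from its median; what the margin covers is the correction's spread, not the error of a reaction energy. On this step the coarser rule adds nothing: -22.3 kcal/mol against -20.8 kcal/mol computed, 1.5 kcal/mol apart, inside the coarser rule's margin of 1.8 kcal/mol. By the class's median, -22.3 kcal/mol plus 1.6 kcal/mol, the estimate for this step is -20.7 kcal/mol: a gap of 0.1 kcal/mol to the computed -20.8 kcal/mol, inside the class's margin of 0.3 kcal/mol; on this step the class's rule is the closer of the two. This step's electronic reaction energy is better taken from ωB97M-V/def2-TZVP, which on the same geometries gives -31.3 kcal/mol.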